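`C/[C:9](O)=[C:1](N)\[C:6](O)=[CH:3]/N`

Student: If a paper quotes one barrier for this ring closure, how far does that number move when the level of theory is changed?

Tutor: Begin with the ring in which the bonds change. At the saddle point the reacting atoms form a ring of four: C9, C1, C6 and C3. Read them off the open-chain reactant `C/[C:9](O)=[C:1](N)\[C:6](O)=[CH:3]/N`. C9 carries a methyl group and a hydroxyl group and is drawn with a double bond to C1, which bears an amino group. C1 is joined by a single bond to C6, which bears the second hydroxyl group, and C6 is drawn with a double bond to C3, the end carbon with one hydrogen and the other amino group. So the chain is a four-carbon diene whose two ends are C9 and C3.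

Now look at the product `C[C@@:9]1(O)[C:1](N)=[C:6](O)[C@@H:3]1N`. The bond C9-C3 forms, and with it the chain is closed to a four-membered carbocycle. C1-C9 drops to a single bond, C6-C3 drops to a single bond, and C6-C1 rises to a double bond. Both C9 and C3 become stereocentres in the product.

That much the drawings tell us. What they leave open is your question. How high is the saddle point above the open chain? Does the closed ring lie above or below the chain? And how do both answers change with the level? To speak of energies we need a convention: what follows is electronic energy at B3LYP-D3(BJ)/def2-SVP in the gas phase wherever nothing else is named, with each barrier counted from the minimum at the reactant end of the path. The saddle point and the minima on both sides of it were optimised there, and every other level is a single point on those geometries.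

For the geometry's own level the calculation gives a barrier of 41.2 kcal/mol in electronic energy above the minimum at the reactant end of the path at B3LYP-D3(BJ)/def2-SVP in the gas phase. For the closed ring against the open chain it gives a reaction energy of 11.6 kcal/mol in electronic energy between the minima at the two ends of the path at B3LYP-D3(BJ)/def2-SVP in the gas phase.

Take away the dispersion correction and keep everything else, and the calculation gives a barrier of 41.5 kcal/mol in electronic energy above the minimum at the reactant end of the path at B3LYP/def2-SVP//B3LYP-D3(BJ)/def2-SVP in the gas phase. As for the shift, set against B3LYP-D3(BJ)/def2-SVP, B3LYP/def2-SVP//B3LYP-D3(BJ)/def2-SVP moves the barrier, counted from the minimum at the reactant end of the path, by 0.3 kcal/mol, which counts as about the same, both in electronic energy in the gas phase. The reaction energy comes out as a reaction energy of 11.1 kcal/mol in electronic energy between the minima at the two ends of the path at B3LYP/def2-SVP//B3LYP-D3(BJ)/def2-SVP in the gas phase.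

Next in line is the level with another functional and another basis set, for which the calculation gives a barrier of 43.7 kcal/mol in electronic energy above the minimum at the reactant end of the path at M06-2X/def2-TZVP//B3LYP-D3(BJ)/def2-SVP in the gas phase. Here, set against B3LYP-D3(BJ)/def2-SVP, M06-2X/def2-TZVP//B3LYP-D3(BJ)/def2-SVP raises the barrier, counted from the minimum at the reactant end of the path, by 2.5 kcal/mol, both in electronic energy in the gas phase. Alongside it the calculation gives a reaction energy of 8.2 kcal/mol in electronic energy between the minima at the two ends of the path at M06-2X/def2-TZVP//B3LYP-D3(BJ)/def2-SVP in the gas phase.

One level remains. For the ring closure it gives a reaction energy of 6.1 kcal/mol in electronic energy between the minima at the two ends of the path at ωB97M-V/def2-TZVP//B3LYP-D3(BJ)/def2-SVP in the gas phase. For the climb to the saddle point the calculation gives a barrier of 42.2 kcal/mol in electronic energy above the minimum at the reactant end of the path at ωB97M-V/def2-TZVP//B3LYP-D3(BJ)/def2-SVP in the gas phase.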